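Question: for the reaction `[CH:9]#[N+:4][O-:5].CC/[CH:8]=[CH:6]/[N+](=O)[O-]>>CC[C@H:8]1[O:5][N:4]=[CH:9][C@@H:6]1[N+](=O)[O-]`, which bonds change, and how high is the barrier of this step?

On the alkene partner, C6 bears the nitro group and C8 bears the ethyl group, and each of these two carbons also carries one hydrogen. The double bond C6-C8 joins them, and the nitro and ethyl groups stand trans across it as drawn. The other partner is a nitrile oxide, an open chain of three heavy atoms whose only substituent is the hydrogen on C9. C9 is tied to N4 by a triple bond, and N4 is tied to O5 by a single bond. As drawn, N4 carries a formal positive charge and O5 a formal negative charge.

Now read the product by its labels. C9 is bonded to C6, and O5 is bonded to C8. So C9-C6 forms at the carbon with the nitro group, and O5-C8 forms at the carbon with the ethyl group. Two bonds form, and none is drawn as breaking. C6-C8 drops to a single bond. C9-N4, triple in the reactant, is drawn as a double bond in the product. The formal charges on N4 and O5 are gone from the product, and those of the nitro group remain. A ring of five atoms closes, running O5, N4, C9, C6, C8 and back to O5. C6 and C8 are both stereocentres in the product. At the saddle point the reacting atoms form a ring of five atoms, and the height of that structure is the second half of the question.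

Energies are electronic, at B3LYP-D3(BJ)/def2-SVP; the barrier is counted from the complex of the two partners; each number in a solvent rests on single points at the gas-phase geometries and is set against the gas phase; 0.5 kcal/mol or less counts as about the same. The calculation finds a barrier of 15.6 kcal/mol in the gas phase for this step. The nitro group stays on C6 and the ethyl group stays on C8 in reactant and product alike. For acetonitrile, the conductor-like model lowers the barrier by 0.6 kcal/mol; SMD lowers it by 0.8 kcal/mol. For toluene, the conductor-like model lowers the barrier by 0.3 kcal/mol; SMD lowers it by 0.1 kcal/mol: both count as about the same as in the gas phase. Acetonitrile and toluene leave the barrier about where the other does, 0.3 kcal/mol apart, both in the conductor-like model. The charges are IAO charges. The labelled atoms are C9, N4 and O5 of the nitrile oxide and C6 and C8 of the alkene; at them C9-C6 and O5-C8 form, C9-N4 goes from a triple to a double bond, and C6-C8 drops to a single bond. The labelled atoms bear 0.20 e less charge, whatever its sign, at the transition state than at the reactant end of the path. Take 100 steps computed alike whose labelled atoms bear over 0.10 e less charge, signs aside, at the transition state: acetonitrile in the conductor-like model lowers the barrier in 31 of them, leaves it about the same in 36 and raises it in 33; this step is among the 31 with the lower barrier; in SMD acetonitrile lowers this step's barrier.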